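The forecaster saw the drawn structures, the bonds that change, the level and the medium, and it saw no number of the calculation. The reaction as drawn is `C[N:9]([Cl:4])[B-:7]1([c:3]2cccc(F)c2)OCCO1>>C[N:9]([B:7]1OCCO1)[c:3]1cccc(F)c1.[Cl-:4]`. As drawn, from left to right, this step is a shift of carbon from boron to nitrogen with loss of chloride. In the reactant, B7 carries a formal negative charge and four bonds: to C3 of the aryl ring, to N9 and to two oxygens. N9 bears a methyl group and Cl4. The ring with the two oxygens is five-membered, and a fluorine stands meta on the aryl ring. C3-N9 forms, while C3-B7 and N9-Cl4 break. In the product, B7 is neutral and bonded to N9 and the two oxygens, the aryl group stands on N9, and chloride is a free anion.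

From these structures one would expect the negatively charged boron to push its aryl group onto the adjacent nitrogen while nitrogen expels chloride. The forecaster pictured C3 sliding through a bridged arrangement partly bonded to B7 and N9. It reasoned that N9-Cl4 would serve as the electron sink. Chloride was thought to be an excellent leaving group. The forecaster reasoned that the two oxygens would stabilise the emerging trivalent boron. It pictured the pi system of the aryl ring spreading the partial positive character at C3. The meta fluorine was thought to slow this only modestly. The forecaster judged the bond being broken to be weak and polar. It judged the bonds being made to be worth much more. The step should therefore be strongly exothermic. That should place the transition state early. The forecaster expected C3-B7 to be modestly stretched and C3-N9 to be still long at the transition state. It concluded that the step would still have a real barrier.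

Now to the calculated saddle point, which has a single imaginary frequency of 378i cm-1. Within that motion, of the stretching of the three forming and breaking bonds in the imaginary mode, N9-Cl4 makes up 50%. In the same motion, of the stretching of the three forming and breaking bonds in the imaginary mode, C3-N9 makes up 40%. For the carbon's bond to boron, the calculation has C3-B7 at 1.64 Å at the reactant end of the path and C3-B7 at 1.74 Å at the transition state. The forecast of 1.85 Å for C3-B7 is 0.11 Å longer than the calculated value and counts as a hit. For the carbon arriving at nitrogen, the optimised structures show C3-N9 at 1.40 Å at the product end of the path and C3-N9 at 2.17 Å at the transition state. The forecast of 2.05 Å for C3-N9 is 0.12 Å shorter than the calculated value and counts as a hit. The chlorine side shows N9-Cl4 at 1.82 Å at the reactant end of the path and N9-Cl4 at 2.41 Å at the transition state.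

How the electrons have moved is the next question. By bond order is meant the Wiberg bond order in the IAO basis, by charge the IAO charge, at B3LYP-D3(BJ)/ma-def2-SVP (with p functions on hydrogen). The departing chlorine has -0.13 e on Cl4 at the reactant end of the path and -0.65 e on Cl4 at the transition state. Its neighbour has -0.35 e on N9 at the reactant end of the path and -0.21 e on N9 at the transition state. Bonding in the same structure comes to C3-N9 with a bond order of 0.27, C3-B7 with a bond order of 0.61 and N9-Cl4 with a bond order of 0.37. Measured against the two ends of the path, C3-N9 stands at 23% of its change in bond order, C3-B7 stands at 28% of its change in bond order and N9-Cl4 stands at 59% of its change in bond order. At the transition state, C3-N9 is less advanced than N9-Cl4, and at the transition state, N9-Cl4 is further along than C3-B7. On average the three forming and breaking bonds stand at 37% of their change in bond order at the transition state; the blind forecast that the transition state would be early holds: the saddle point is early. Along the path the bonds change in one stage, with a synchronicity of 0.70 at the transition state.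

The energies remain. Unless the sentence names something else, read every energy as electronic energy at B3LYP-D3(BJ)/def2-TZVP on geometries from B3LYP-D3(BJ)/ma-def2-SVP (with p functions on hydrogen) in a conductor-like polarizable continuum model of tetrahydrofuran and every barrier as measured from the reactant at its lowest located minimum; the geometries were optimised in that medium too. The overall change comes to a -64.7 kcal/mol reaction energy in electronic energy between the separate, relaxed molecules of the two sides at B3LYP-D3(BJ)/def2-TZVP//B3LYP-D3(BJ)/ma-def2-SVP (with p functions on hydrogen) in a conductor-like polarizable continuum model of tetrahydrofuran. The climb to the saddle point amounts to a barrier of 14.5 kcal/mol in electronic energy above the reactant at its lowest located minimum at B3LYP-D3(BJ)/def2-TZVP//B3LYP-D3(BJ)/ma-def2-SVP (with p functions on hydrogen) in a conductor-like polarizable continuum model of tetrahydrofuran. The blind forecast of 15.0 kcal/mol for the barrier in electronic energy above the reactant at its lowest located minimum at B3LYP-D3(BJ)/def2-TZVP//B3LYP-D3(BJ)/ma-def2-SVP (with p functions on hydrogen) in a conductor-like polarizable continuum model of tetrahydrofuran lies 0.5 kcal/mol over the calculated value and counts as a hit. B3LYP-D3(BJ)/def2-TZVP puts this step's barrier too low: on the same geometries ωB97M-V/def2-TZVP gives 22.0 kcal/mol.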